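`[N-:1]=[N+:8]=[O:4].C[C:3](C1CCC1)=[CH2:9]`

Exam question: how high is the barrier of the step below, and what does "the barrier" mean when one saddle point can be quoted as several numbers?

C3 of the alkene carries a methyl group and a cyclobutyl group, C9 is a methylene end, and N1 and O4 are the two ends of the nitrous oxide chain, with N8 in the middle: `[N-:1]=[N+:8]=[O:4].C[C:3](C1CCC1)=[CH2:9]>>C[C@:3]1(C2CCC2)[N:1]=[N:8][O:4][CH2:9]1`. N1 bears the formal negative charge and N8 the formal positive charge. As drawn, from left to right, this step is a 1,3-dipolar cycloaddition of nitrous oxide to an alkene. Two bonds form, O4-C9 and N1-C3. C9-C3 drops to a single bond, and O4-N8 drops to a single bond. The product holds a ring of five atoms: C3, N1, N8, O4 and C9.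

How high is the saddle point on the way to that ring, and how far does the number move from one kind of energy to the next? Unless something else is named, barriers are counted from the separated molecules and given in electronic energy, in the gas phase, at ωB97M-V/def2-TZVP//B3LYP-D3(BJ)/def2-SVP. The answer starts from the bare electronic energy, where the calculation finds a barrier of 29.8 kcal/mol at ωB97M-V/def2-TZVP//B3LYP-D3(BJ)/def2-SVP in the gas phase, in electronic energy, above the separated molecules.

Zero-point energy is the next kind, with a barrier of 30.8 kcal/mol at ωB97M-V/def2-TZVP//B3LYP-D3(BJ)/def2-SVP in the gas phase, in electronic energy with zero-point energy, above the separated molecules. Going from electronic energy to electronic energy with zero-point energy at B3LYP-D3(BJ)/def2-SVP in the gas phase moves the barrier, counted from the separated molecules, by 1.0 kcal/mol: the two values count as about the same. Enthalpy comes next, with a barrier of 30.0 kcal/mol at ωB97M-V/def2-TZVP//B3LYP-D3(BJ)/def2-SVP in the gas phase, in enthalpy, above the separated molecules. Going from electronic energy to enthalpy at B3LYP-D3(BJ)/def2-SVP in the gas phase moves the barrier, counted from the separated molecules, by 0.2 kcal/mol: the two values count as about the same.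

What happens at the step to free energy? The harmonic treatment brings a barrier of 41.7 kcal/mol at ωB97M-V/def2-TZVP//B3LYP-D3(BJ)/def2-SVP in the gas phase, in free energy (harmonic, 1 atm), above the separated molecules. Going from electronic energy to free energy (harmonic, 1 atm) at B3LYP-D3(BJ)/def2-SVP in the gas phase raises the barrier, counted from the separated molecules, by 11.9 kcal/mol.

The low modes are the next choice. The treatment after Grimme places each vibration's entropy between that of a harmonic oscillator and that of a free rotor, closer to the rotor the softer the vibration, and it leaves zero-point energy and enthalpy harmonic. With this treatment the saddle point stands at a barrier of 42.0 kcal/mol at ωB97M-V/def2-TZVP//B3LYP-D3(BJ)/def2-SVP in the gas phase, in free energy (low modes after Grimme, 1 atm), above the separated molecules. Going from electronic energy to free energy (low modes after Grimme, 1 atm) at B3LYP-D3(BJ)/def2-SVP in the gas phase raises the barrier, counted from the separated molecules, by 12.2 kcal/mol.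

The standard state is the remaining choice. The harmonic treatment then holds a barrier of 39.8 kcal/mol at ωB97M-V/def2-TZVP//B3LYP-D3(BJ)/def2-SVP in the gas phase, in free energy (harmonic, 1 M), above the separated molecules. Going from electronic energy to free energy (harmonic, 1 M) at B3LYP-D3(BJ)/def2-SVP in the gas phase raises the barrier, counted from the separated molecules, by 10.0 kcal/mol. The treatment after Grimme then holds a barrier of 40.1 kcal/mol at ωB97M-V/def2-TZVP//B3LYP-D3(BJ)/def2-SVP in the gas phase, in free energy (low modes after Grimme, 1 M), above the separated molecules. Going from electronic energy to free energy (low modes after Grimme, 1 M) at B3LYP-D3(BJ)/def2-SVP in the gas phase raises the barrier, counted from the separated molecules, by 10.3 kcal/mol.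

Past the saddle point, the path leads to the ring `C[C@@]1(C2CCC2)CON=N1`. The step shows a -4.2 kcal/mol reaction energy at B3LYP-D3(BJ)/def2-SVP in the gas phase, in electronic energy, between the minima at the two ends of the path. It also shows a -10.0 kcal/mol reaction energy at ωB97M-V/def2-TZVP//B3LYP-D3(BJ)/def2-SVP in the gas phase, in electronic energy, between the minima at the two ends of the path.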